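Let us begin with what the forecaster had in front of it: the drawn structures, the bonds that change, the level and the medium. It had no energy, no length and no charge from the calculation. Here is the step on our board: `O=[C:5]1[CH2:1][C@:6](c2ccco2)(C(F)(F)F)[O:9]1>>O=[C:5]=[O:9].FC(F)(F)[C:6](c1ccco1)=[CH2:1]`.

The step drawn here, read from left to right, is a loss of carbon dioxide from a beta-lactone ([2+2] cycloreversion to an alkene).

The drawn lactone has a four-membered ring. Going round it, we meet C5, C1, C6 and O9. C5 carries the carbonyl oxygen, C1 is a methylene, and C6 carries a furan ring and a trifluoromethyl group. C1-C5 and C6-O9 break, while C1-C6 rises to a double bond and O9-C5 rises to a double bond.

Now we follow the forecaster. The forecaster reasoned that C6-O9 would be the weaker ring bond. It reasoned that the furan ring on C6 could donate into a developing positive charge and that the ring oxygen could leave as part of an incipient carboxylate. The forecaster argued that the trifluoromethyl group would pull against that charge and would mute the help of the furan ring. The forecaster thought that the stability of carbon dioxide should help the step along, but that breaking two sigma bonds at once should still be costly. It judged that the furan ring would lower the barrier and that the trifluoromethyl group would cancel part of that. The forecaster expected both ring bonds to be stretched, with C6-O9 the longer of the two. The forecaster concluded that the transition state would be central because both bonds should be stretched and the new double bonds should be unfinished.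

We turn to the calculation, and we take the carbon-carbon ring bond up on the board. Along the path we go from a C1-C5 distance of 1.52 Å at the reactant end of the path to a C1-C5 distance of 1.71 Å at the transition state. The forecast of 2.00 Å for C1-C5 came out 0.29 Å too long.

The carbon-oxygen ring bond runs from a C6-O9 distance of 1.47 Å at the reactant end of the path to a C6-O9 distance of 2.27 Å at the transition state. The forecast of 2.10 Å for C6-O9 came out 0.17 Å too short.

What does the motion across the barrier look like? The optimised structure has a single imaginary frequency of 721i cm-1. Of the stretching of the two breaking bonds in the imaginary mode, C1-C5 makes up 73%.

We need one convention for the next question: charges are IAO charges and bond orders are Wiberg bond orders in the IAO basis, at B3LYP-D3(BJ)/def2-SVP. The calculation leaves us C1-C5 with a bond order of 0.65 at the transition state and C6-O9 with a bond order of 0.13. C1-C5 stands at 31% of its change in bond order, and C6-O9 stands at 85% of its change in bond order. The two breaking bonds have made 58% of their change in bond order on average. The other two bonds on our list show C1-C6 with a bond order of 1.18 and O9-C5 with a bond order of 1.49. We also have a synchronicity of 0.54 at the transition state. As to the position on the path, the blind forecast that the transition state would be central holds: the transition state is central.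

Now we come to the energies. The level is ωB97M-V/def2-TZVP//B3LYP-D3(BJ)/def2-SVP in the gas phase and the energies are given in electronic energy, unless something else is named; a barrier is counted from the reactant at its lowest located minimum. Across the equation on our board we have a reaction energy in electronic energy between the separate, relaxed molecules of the two sides at ωB97M-V/def2-TZVP//B3LYP-D3(BJ)/def2-SVP in the gas phase that comes to -12.9 kcal/mol. The climb comes out as a barrier of 39.0 kcal/mol in electronic energy above the reactant at its lowest located minimum at ωB97M-V/def2-TZVP//B3LYP-D3(BJ)/def2-SVP in the gas phase. The blind forecast of 37.0 kcal/mol for the barrier in electronic energy above the reactant at its lowest located minimum at ωB97M-V/def2-TZVP//B3LYP-D3(BJ)/def2-SVP in the gas phase came out 2.0 kcal/mol too low, which counts as a hit.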